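`Clc1ccc[n:2]c1.Clc1ccc([C:7](=[O:4])[O:1][OH:8])cc1`

Two ring carbons flank the reacting nitrogen N2 of `Clc1ccc[n:2]c1`. The chlorine stands on the ring carbon one atom beyond one of these two neighbours, and N2 itself bears neither hydrogen nor substituent. In `Clc1ccc([C:7](=[O:4])[O:1][OH:8])cc1` the carbon C7 is bonded to a benzene ring, to O4 by a double bond and to O1 by a single bond. O1 is bonded to O8, and O8 bears H8, the one hydrogen of the peracid group. The O8-O1 bond is the only oxygen-oxygen bond in either reactant. On the benzene ring the chlorine stands opposite the ring carbon that bears C7. Neither reactant carries a formal charge. The reaction as drawn is `Clc1ccc[n:2]c1.Clc1ccc([C:7](=[O:4])[O:1][OH:8])cc1>>Clc1ccc[n+:2]([O-:8])c1.Clc1ccc([C:7]([OH:4])=[O:1])cc1`. As drawn, from left to right, this step is an oxidation of a pyridine at nitrogen to its N-oxide by a peracid. The atom at the centre of the change is O8, which begins with two single bonds, one to O1 and one to H8. The O8-O1 bond breaks and the O8-H8 bond breaks. The N2-O8 bond forms, joining O8 to the ring nitrogen. H8 ends on the oxygen that was doubly bonded to C7: the H8-O4 bond forms. At C7 the two oxygens exchange their roles: the O1-C7 bond rises to a double bond and the C7-O4 bond drops to a single bond. In the products N2 bears O8 and a formal positive charge, while O8 bears a formal negative charge and has no other bond. C7 now belongs to a carboxylic acid group, with O4 as its hydroxyl oxygen. Harmonic frequencies, geometries and energies all come from B3LYP-D3(BJ)/def2-SVP; ideal gases, 1 atm each, 298.15 K; both barriers are heights above the separated molecules; throughout this class two molecules meet at the saddle point. From electronic to Gibbs free energy a barrier adds three changes: zero-point energy, thermal enthalpy, and entropy times minus the temperature. This step's barrier: 12.1 kcal/mol in electronic energy, 22.6 kcal/mol in free energy; the correction is +10.5 kcal/mol. Taken alone the entropy term amounts to +10.7 kcal/mol; joining two freely moving molecules into one unit at the saddle point trades translation and rotation for vibration. With 58 of the class's steps counted the median correction is +10.2 kcal/mol; four in five range from +9.7 kcal/mol to +12.4 kcal/mol; the step told here lies inside that range. With 10.2 kcal/mol added, the electronic barrier met the barrier in free energy within 2.2 kcal/mol in at least four of five counted steps; the same serves for a further step of the class. Tried on this step: 12.1 kcal/mol and 10.2 kcal/mol add up to 22.3 kcal/mol; the calculation gives 22.6 kcal/mol: 0.3 kcal/mol off, inside the margin.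

How often such an estimate holds was counted on some computed cases of the class; for further cases it may hold less often.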